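A: The step is `COC(=O)[C@@]1(CO)C[C@:8]2(C)[N:1]=[CH:4][C@H:3]1[N:7]=[N:6]2>>COC(=O)[C@@]1(CO)C[C:8](C)=[N:1][CH:4]=[CH:3]1.[N:7]#[N:6]`, and the bonds to settle are C8-N6 and N7-C3, which break, while no bond forms between atoms that were apart.

B: Where do those two bonds sit in the reactant?

A: C8 and C3 are the bridgeheads of a bicyclic skeleton, joined by three bridges of two atoms each. One bridge is N6 and N7, doubly bonded to each other. A second is N1 and C4, also doubly bonded. The third is a methylene carbon on C8 and a quaternary carbon on C3, and that quaternary carbon bears the ester group and the hydroxymethyl group. C8 also bears a methyl group, and C3 a hydrogen.

B: So both bonds that break run from the nitrogen bridge to a bridgehead. What leaves?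

A: N6 and N7 leave as `[N:7]#[N:6]`, and N6-N7 rises to a triple bond. That takes away one whole bridge, and the two others remain as a six-membered ring, `COC(=O)[C@]1(CO)C=CN=C(C)C1`.

B: C8 and C3 each give up a bond to nitrogen. How does the ring deal with that?

A: C8-N1 rises to a double bond, and C3-C4 rises to a double bond. C4-N1 drops to a single bond. Read along the ring, C8, N1, C4 and C3 now form a chain of double, single, double.

B: So four bonds change order and two break, all in the same step as drawn. What stays untouched?

A: The ester group, the hydroxymethyl group, the methyl group on C8 and the methylene carbon keep their bonds. The hydrogens on C3 and C4 also stay.

B: And the stereocentres?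

A: The reactant has three: C8, C3 and the quaternary carbon. In the product C8 and C3 are each part of a double bond, so the quaternary carbon is the one stereocentre left.

B: How high is the barrier for this step?

A: Energies are electronic, at B3LYP-D3(BJ)/def2-SVP; the barrier is counted from the minimum at the reactant end of the path; each number in a solvent rests on single points at the gas-phase geometries and is set against the gas phase; 0.5 kcal/mol or less counts as about the same. The calculation finds a barrier of 6.3 kcal/mol in the gas phase.

B: The conductor-like model raises the barrier by 1.8 kcal/mol in acetonitrile and raises it by 1.0 kcal/mol in toluene.

A: SMD raises the barrier by 2.1 kcal/mol in acetonitrile and raises it by 0.9 kcal/mol in toluene.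

B: Which of the two continuum models is used, the conductor-like one or SMD, moves the barrier by no more than 0.5 kcal/mol for either solvent.

A: By charge is meant the IAO charge. The labelled atoms as drawn are C3, C4, C8, N1, N6 and N7: C8-N6 and N7-C3 break, C8-N1 and C3-C4 rise to double bonds, C4-N1 drops to a single bond and N6-N7 rises to a triple bond.

B: Signs aside, the labelled atoms bear about as much charge at the transition state as at the reactant end of the path. Take 100 steps computed alike whose labelled atoms bear about as much charge, signs aside, at the transition state: acetonitrile in the conductor-like model lowers the barrier in 47 of them, leaves it about the same in 35 and raises it in 18; this step is among the 18 with the higher barrier; in SMD acetonitrile raises this step's barrier.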